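`C=[CH:1][NH:9][NH:6]N`

Let us take the bonds as they are labelled. C1-H1 breaks, N6-H6 breaks, and H1-H6 forms. Here is the whole change with its labels: `C=[CH:1][NH:9][NH:6]N>>[H][H].C=[C-:1]/[NH+:9]=[N:6]/N`.

Look at the reactant, `C=[CH:1][NH:9][NH:6]N`. C1 is a vinyl carbon that carries H1. It is bonded to N9, and N9 is bonded to N6, which carries H6 and a terminal amino group. What leaves? The two hydrogen atoms, as the molecule `[H][H]`. What stays? The fragment `C=[C-:1]/[NH+:9]=[N:6]/N`, drawn with a negative formal charge on C1 and a positive one on N9, and with N6-N9 drawn as a double bond where the reactant has a single one.

Now count the atoms that take part. H1 sits on C1, C1 is joined to N9, N9 to N6, N6 carries H6, and H6 has to reach H1. That closes a ring of five atoms at the transition state.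

So you have three questions to carry along the path. Where in the stretch of bond changes does the transition state lie? How far have the three bonds to hydrogen come when the molecule gets there? And how high is the climb?

Two conventions, and then we walk. For the bonding, bond orders are Wiberg bond orders in the IAO basis and charges are IAO charges. For the energies, unless something else is named, an energy here is an electronic energy at B3LYP-D3(BJ)/def2-SVP in the gas phase, and a barrier is counted from the minimum at the reactant end of the path.

Start near the reactant end and look at the two hydrogen atoms and the atoms that hold them. In the calculation, 4% into the stretch of the path in which the bonds change, the electronic energy at B3LYP-D3(BJ)/def2-SVP in the gas phase stands at 39.9 kcal/mol above the minimum at the reactant end of the path; H1-H6 is 1.53 Å long (bond order 0.05), C1-H1 is 1.16 Å long (0.86), N6-H6 is 1.21 Å long (0.82).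

Where does each of the three bonds pass its midpoint? Take them one by one. For the bond from nitrogen to hydrogen, N6-H6 is half changed at 31% of the stretch of the path in which the bonds change. For the bond from carbon to hydrogen, C1-H1 is half changed at 36% of that stretch. For the bond between the two hydrogen atoms, H1-H6 is half changed at 38% of that stretch.

Next, the top of the path. Where is it? The computed path says that the transition state comes at 49% of that stretch. Look there at the same three distances: 49% into the stretch of the path in which the bonds change, the electronic energy at B3LYP-D3(BJ)/def2-SVP in the gas phase stands at 77.3 kcal/mol above the minimum at the reactant end of the path; H1-H6 is 0.89 Å long (bond order 0.64), C1-H1 is 1.60 Å long (0.31), N6-H6 is 1.80 Å long (0.24). How do you class such a saddle point? Here judged by how far the bond changes have come, the transition state is late. And the pair that shares H1? The bond orders show that C1-H1 and H1-H6 are about equally far along at the transition state. Is there any pause on the way, any second act? The answer is short: the path runs in one stage.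

Now the height. The path's own level yields a barrier of 77.3 kcal/mol in electronic energy above the minimum at the reactant end of the path at B3LYP-D3(BJ)/def2-SVP in the gas phase. A single-point energy on the same geometries gives a barrier of 86.2 kcal/mol in electronic energy above the minimum at the reactant end of the path at ωB97M-V/def2-TZVP//B3LYP-D3(BJ)/def2-SVP in the gas phase.

One thing is left to look at. Go on past the top to the product end of the stretch, and ask where the two hydrogen atoms stand relative to each other, to C1 and to N6, and what the energy is. At that place 99% into the stretch of the path in which the bonds change, the electronic energy at B3LYP-D3(BJ)/def2-SVP in the gas phase stands at 72.8 kcal/mol above the minimum at the reactant end of the path; H1-H6 is 0.80 Å long (bond order 0.92), C1-H1 is 2.10 Å long (0.07), N6-H6 is 2.31 Å long (0.05).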